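Shown `C[CH:5]=[N+:8]=[N-:7].CC(C)C[C:6]#[CH:3]>>CC(C)C[C:6]1=[CH:3][C@@H:5](C)[N:8]=[N:7]1`, the forecaster reasoned that the diazo carbon C5 should be the nucleophilic end of the dipole. It reasoned that the methyl group on C5 should raise the electron density there further.

Before going on, a sceptic asks what the drawing itself settles. The step drawn here, read from left to right, is a 1,3-dipolar cycloaddition of a diazo compound to an alkyne. Partner A is `C[CH:5]=[N+:8]=[N-:7]`, which bears C5, N7 and N8, and partner B is `[CH:3]#[C:6]CC(C)C`, which bears C3 and C6. C5 carries the methyl group and is joined to N8, and N8 is joined to the terminal nitrogen N7. C3 is the terminal carbon of the alkyne, and C6 carries the isobutyl group. The new bonds are C5-C3 and N7-C6, and they close a ring of five atoms. In the product C5-N8 is drawn as a single bond, N8-N7 as a double bond and C3-C6 as a double bond.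

What should the two new contacts look like at the saddle point? The forecaster reasoned that a polarized dipole would not form them in step. It expected C5-C3 to be appreciably the shorter contact, because that bond joins the most nucleophilic and most accessible ends. It expected N7-C6 to stay longer, for electronic reasons and because C6 carries the branched chain. The forecaster judged that both contacts would still be long, since the alkyne carbons should have to bend only modestly. It concluded that the transition state would be early.

And the height of the barrier? The forecaster thought an unactivated alkyne should be a sluggish dipolarophile. It expected the methyl group on the dipole to help a little and the alkyl group on the alkyne to slow the step slightly. It assumed that tightening two loosely bound partners into a cyclic transition state would add an entropic cost.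

Each of these claims needs a number of its own, and any energy needs a definition first: the level is ωB97M-V/def2-TZVP//B3LYP-D3(BJ)/def2-SVP in the gas phase, the energies are given in free energy (low modes after Grimme, 1 atm) and a barrier is counted from the complex of the two partners, unless something else is named. How many stages does the path have? The path has a single stage.

How high is the climb? The calculation gives a 20.9 kcal/mol barrier in free energy (low modes after Grimme, 1 atm) above the complex of the two partners at ωB97M-V/def2-TZVP//B3LYP-D3(BJ)/def2-SVP in the gas phase. The blind forecast of 22.0 kcal/mol for the barrier in free energy (low modes after Grimme, 1 atm) above the complex of the two partners at ωB97M-V/def2-TZVP//B3LYP-D3(BJ)/def2-SVP in the gas phase came out 1.1 kcal/mol too high, which counts as a hit. What lies at the far end of the path? There the step reaches a reaction energy that comes to -47.3 kcal/mol in free energy (low modes after Grimme, 1 atm) between the minima at the two ends of the path at ωB97M-V/def2-TZVP//B3LYP-D3(BJ)/def2-SVP in the gas phase. How do the frontier orbitals of the partners face each other? The gap from the HOMO of partner A to the LUMO of partner B at B3LYP-D3(BJ)/def2-SVP, 6.7 eV, is larger than the gap from the HOMO of partner B to the LUMO of partner A at B3LYP-D3(BJ)/def2-SVP, 6.1 eV.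

Now the distances, one contact at a time. The carbon pair C5 and C3 ends at a C5-C3 distance of 1.49 Å at the product end of the path, and the optimised saddle point has a C5-C3 distance of 2.23 Å at the transition state. The forecast of 2.22 Å for C5-C3 came out 0.01 Å too short, which counts as a hit. The nitrogen-carbon pair ends at an N7-C6 distance of 1.44 Å at the product end of the path, and the same structure has an N7-C6 distance of 2.39 Å at the transition state. The forecast of 2.52 Å for N7-C6 came out 0.13 Å too long, which counts as a hit.

Distances alone leave open how much bonding is present, and answering that takes a definition as well. Charges are IAO charges and bond orders are Wiberg bond orders in the IAO basis, at B3LYP-D3(BJ)/def2-SVP. The saddle point carries a C5-C3 bond order of 0.30 at the transition state and an N7-C6 bond order of 0.22. The bonds already present in the partners carry a C5-N8 bond order of 1.31, a C3-C6 bond order of 2.58 and an N8-N7 bond order of 2.28. How much charge has crossed between the partners by then? Partner A has given up 0.10 e of charge at the transition state, and partner B has taken up 0.10 e of charge at the transition state. What share of the change in bonding is complete there? C5-C3 stands at 29% of its change in bond order at the transition state, and N7-C6 stands at 21% of its change in bond order. Counting both new bonds, the two forming bonds have made 25% of their change in bond order on average. The blind forecast that the transition state would be early holds: the saddle point is early.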